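In the reaction as drawn, `C[C:5]([CH3:10])=[CH:8][N-:9][N+:2]#[C:6]c1ccc(Cl)cc1>>C[C:5](=[CH2:10])/[CH:8]=[N:9]\[N:2]=[CH:6]\c1ccc(Cl)cc1`, C6 carries a para-chlorophenyl group and is triply bonded to N2, while C10 is one of two methyl carbons on C5 and carries H10, the hydrogen that shifts. As drawn, from left to right, this step is a [1,6] shift of hydrogen from a methyl group, cis to the dipole on the far carbon of the vinyl group, to the nitrile carbon of an N-vinyl nitrile imine, giving an azine. This shift is one of two rival steps of this nitrile imine, and this calculation does not show it to beat the other, ring closure to a 4H-pyrazole. The reactant is neutral overall, with a formal positive charge on N2 and a formal negative charge on N9, and these two nitrogens are bonded to each other. N9 also carries the vinyl group through C8, a carbon that bears one hydrogen and is doubly bonded to C5. The chain from C10 to C6 runs through C5, C8, N9 and N2, six atoms in all. In the step, the H10-C10 bond breaks and the H10-C6 bond forms. Between those two ends, C10-C5 rises to a double bond, C5-C8 drops to a single bond, C8-N9 rises to a double bond, and N2-C6 drops to a double bond. What is new in the product is a methylene end at C10 and a hydrogen on C6 beside the aryl ring, and both nitrogens are formally neutral. Gas phase, electronic energies, barriers from the reactant at its lowest located minimum; the geometries come from B3LYP-D3(BJ)/def2-SVP. At B3LYP-D3(BJ)/def2-SVP this step's barrier is 21.1 kcal/mol, at B3LYP-D3(BJ)/def2-TZVP 21.6 kcal/mol: a move by +0.5 kcal/mol. The moves of 99 steps computed alike in its class have the median +0.5 kcal/mol; eight of ten are found in the span from +0.3 kcal/mol to +1.0 kcal/mol: this step lies inside that span. The class's median move, +0.5 kcal/mol, is slight, and the allowance is what counts; take the barrier at B3LYP-D3(BJ)/def2-SVP of a next step computed alike and add the median of its class; the barrier at B3LYP-D3(BJ)/def2-TZVP should lie within 0.5 kcal/mol of that: of the steps counted, eight of ten or more bear that out. The bare distance between this step's two barriers is 0.5 kcal/mol; the median puts the sum at 21.6 kcal/mol, a distance of 0.0 kcal/mol: within the allowance. This step is one of the 99 steps counted.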